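The forecaster thought at once of the two carbons bound to sulfur: these would be unequal. Let us put the whole step on the board and look at what prompted that thought: `C[C@@:5]1(c2ccccn2)[CH:3]=[CH:1][CH2:7][S:4]1(=O)=O>>C/[C:5](c1ccccn1)=[CH:3]\[CH:1]=[CH2:7].O=[S:4]=O`.

The step drawn here, read from left to right, is a cheletropic loss of sulfur dioxide from a 3-sulfolene to a diene.

We begin by reading the left side of the board. The ring has five atoms, namely C5, C3, C1, C7 and S4, with the drawn double bond between C3 and C1 and two oxygens on S4. C5 carries a methyl group and a pyridyl ring, and it also bears the bond to S4. C7 is a methylene carbon with two hydrogens. On the right side we have the open diene and the free sulfur dioxide. Reading across, C5-S4 and C7-S4 break, C5-C3 rises to a double bond, C1-C7 rises to a double bond, and C3-C1 drops to a single bond.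

We keep the numbers covered for now and follow the forecaster. The forecaster reasoned that C5 would have help as its bond to sulfur stretched. The methyl group and the pyridyl ring should both stabilize any electron deficiency or radical character developing there. The forecaster judged that the plain methylene carbon C7 would have no such help. It expected a clearly longer C5-S4 than C7-S4 at the transition state, with sulfur swung away from the substituted end and still holding fairly tightly to C7.

The forecaster then pictured the diene pi system as largely delocalized while the carbon-sulfur bonds were only partly broken. It concluded that the transition state should sit roughly midway between the reactant and product geometries. The forecaster expected the substitution at C5 to ease the climb, since the transition state would gain some of the stabilization of the conjugated diene. The forecaster inferred a figure for the barrier from a thermal step of this kind.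

Now we uncover the calculation, and we take the sulfur contacts one at a time. At the substituted carbon, the optimised structures give a C5-S4 distance of 1.91 Å at the reactant end of the path and a C5-S4 distance of 2.45 Å at the transition state. The forecast of 2.55 Å for C5-S4 came out 0.10 Å too long, which counts as a hit.

Turning to the methylene carbon, we read a C7-S4 distance of 1.84 Å at the reactant end of the path and a C7-S4 distance of 2.26 Å at the transition state. On this second distance, the forecast of 2.25 Å for C7-S4 came out 0.01 Å too short, which counts as a hit.

Lengths alone leave us short of a picture of the bonding, so we write up a yardstick: by bond order is meant the Wiberg bond order in the IAO basis, by charge the IAO charge, at B3LYP-D3(BJ)/def2-SVP. For the two contacts to sulfur, the bond order of C7-S4 at the transition state, 0.37, is larger than that of C5-S4, 0.26. The carbon frame of the ring comes with a bond order of 1.31 for C5-C3 at the transition state, a bond order of 1.34 for C1-C7 and a bond order of 1.53 for C3-C1. Sulfur itself appears as S4 with a charge of 1.87 e at the reactant end of the path and as S4 with a charge of 1.48 e at the transition state.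

Next we ask how the whole event is shaped, and along the path the bonds change in one stage. Taking the contacts to sulfur in turn, C5-S4 has made 65% of its change in bond order at the transition state, and C7-S4 has made 50% of its change in bond order. The two breaking bonds have made 57% of their change in bond order on average. The calculation also assigns a synchronicity of 0.87 at the transition state. The blind forecast that the transition state would be central holds: this is a central transition state.

That leaves the energies, and we fix our convention on the board: energies are given in electronic energy at ωB97M-V/def2-TZVP//B3LYP-D3(BJ)/def2-SVP in the gas phase, unless something else is named, and a barrier is counted from the minimum at the reactant end of the path. For the step as a whole we write down a reaction energy of 10.8 kcal/mol in electronic energy between the minima at the two ends of the path at ωB97M-V/def2-TZVP//B3LYP-D3(BJ)/def2-SVP in the gas phase. For the climb itself, the calculation gives a barrier of 31.9 kcal/mol in electronic energy above the minimum at the reactant end of the path at ωB97M-V/def2-TZVP//B3LYP-D3(BJ)/def2-SVP in the gas phase. The blind forecast of 30.0 kcal/mol for the barrier in electronic energy above the minimum at the reactant end of the path at ωB97M-V/def2-TZVP//B3LYP-D3(BJ)/def2-SVP in the gas phase came out 1.9 kcal/mol too low, which counts as a hit.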